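The bonds that have to be made and broken are read from the reaction as drawn, `O=[N+]([O-])[C@H]1[C@H](C(F)(F)F)[C@@H:3]2[C:8](=O)[O:4][C@H:9]1[CH:7]=[CH:1]2>>O=[C:8]=[O:4].O=[N+]([O-])[C@H]1[C@H](C(F)(F)F)[CH:3]=[CH:1][CH:7]=[CH:9]1`: C3-C8 and C9-O4 break, and no pair of atoms that stood apart in the reactant becomes bonded. As drawn, from left to right, this step is a retro-Diels-Alder loss of carbon dioxide from the bicyclic adduct of a 2-pyrone and an alkene. The reactant is a bicycle with C3 and C9 as its bridgeheads, each bearing one hydrogen. Three bridges of two atoms link these bridgeheads: C1 and C7, joined by a double bond; C8 and O4, the lactone unit, with a carbonyl oxygen on C8; and a pair of saturated carbons that carry the substituents. On that last bridge the nitro group stands on the carbon bonded to C9, and the trifluoromethyl group stands on the carbon bonded to C3. The product side holds two molecules. One is carbon dioxide, made up of C8, O4 and the carbonyl oxygen, and in it O4-C8 rises to a double bond. The other is a cyclohexadiene, a six-membered carbocycle built from C3, C1, C7, C9 and the two substituted carbons. In this ring C3-C1 rises to a double bond and C7-C9 rises to a double bond, while C1-C7 drops to a single bond. C3 and C9, saturated carbons in the reactant, are alkene carbons in the product. The geometries, the harmonic frequencies and the energies all come from one level, B3LYP-D3(BJ)/def2-SVP in the gas phase; a reaction energy here is the product side's energy less the reactant side's, taken between the separate, relaxed molecules of the two sides; the class is one in which one molecule becomes two; each species counts as an ideal gas at 1 atm, 298.15 K. For this step the calculation gives a reaction energy of -5.8 kcal/mol in electronic energy and of -20.8 kcal/mol in free energy: its correction is -15.0 kcal/mol. The entropy term alone comes to -12.9 kcal/mol: two molecules move and turn freely where one did, and what was vibration is now free motion; the remaining -2.1 kcal/mol of the correction comes from zero-point energy and thermal enthalpy. Taking every class together, over 8,144 computed steps in which one molecule becomes two, none larger than 24 non-hydrogen atoms, -15.1 kcal/mol is the median correction, and from -17.1 kcal/mol to -13.3 kcal/mol lie four in five; so a step of no known class is estimated by its electronic reaction energy less 15.1 kcal/mol, with 2.0 kcal/mol as the margin. The margin is too narrow for some kinds of splitting, though, which take off about 18 kcal/mol. Within the class, over 384 counted steps, the correction has its median at -15.2 kcal/mol; -15.6 kcal/mol to -14.8 kcal/mol holds four of five; this step lies inside that range. The reaction energy in free energy of a further step of this class is estimated by its electronic reaction energy less 15.2 kcal/mol, the margin being 0.4 kcal/mol (how far that range reaches from its median); the two margins come from how far the corrections scatter; the error of the level itself is in neither. Here the rule by the count of molecules yields -20.9 kcal/mol and the calculation -20.8 kcal/mol: a gap of 0.1 kcal/mol, inside that rule's margin of 2.0 kcal/mol. By the class's rule the estimate is -5.8 kcal/mol less 15.2 kcal/mol, or -21.0 kcal/mol: a gap of 0.2 kcal/mol to the computed -20.8 kcal/mol, inside that rule's margin of 0.4 kcal/mol; on this step the rule by the count of molecules is the closer of the two.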